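Let us read the changing bonds straight off the drawing: `O=[CH:1][CH2:7][C@H:2]1CO1>>C1O[C:2]1=[CH2:7].O=[CH2:1]`. We have an epoxide ring of three atoms whose substituted carbon carries a methylene group, and that methylene carries an aldehyde. On the right stand an epoxide with a methylene group double-bonded to the ring, and formaldehyde. C1-H2 forms, C2-H2 breaks and C1-C7 breaks, and the reacting atoms close a ring of four atoms at the transition state. For the two fragments we keep in mind that at the product end of the path the product molecules lie side by side in one complex.

Reactant end of the path, transition state, product end: in that order, the Wiberg orders (IAO basis, at B3LYP-D3(BJ)/def2-SVP) of the bonds that change: C1-H2 0.00, 0.65, 0.91; C2-H2 0.93, 0.19, 0.00; C1-C7 1.00, 0.68, 0.00; C7-C2 1.00, 1.16, 1.85.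

The hydrogen H2 starts on the ring carbon and ends on the formyl carbon, and in the calculation among the bonds that form or break the one furthest along at the transition state is C2-H2, which breaks, at 80% of its change in bond order; the one least far along is C1-C7, which breaks, at 32%.

The synchronicity at the transition state is 0.76: it is counted only over the bonds that form or break (C1-H2, C2-H2 and C1-C7), not over those that only change their order, and 1 would mean that all of them have gone through the same share of their change in bond order.

In e, and once more in the order reactant end of the path, transition state, product end, the named atoms bear these IAO charges, at B3LYP-D3(BJ)/def2-SVP: H2 0.14, 0.03, 0.12; C2 0.08, 0.30, 0.22; C7 -0.30, -0.36, -0.39; C1 0.27, 0.14, 0.15.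

C1 is the aldehyde carbon, double-bonded to oxygen on both sides of the arrow, and here the largest shift toward negative charge among the named atoms on the way to the transition state is C1's: 0.13 e. C2 is the epoxide carbon that holds the ring oxygen, the ring methylene and the side chain, and we see that among the named atoms C2 has become more positive by 0.22 e on the way to the transition state, more than any other.

Reactant end of the path, transition state, product end: in that order, the sum of the Wiberg orders of the changing bonds that end at one atom: C1 (C1-H2 and C1-C7): 1.00, 1.33, 0.91, the transition state's the highest of the three; C2 (C2-H2 and C7-C2): 1.93, 1.35, 1.85, the transition state's the lowest of the three.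

For the passage of H2 across the ring of four atoms, with formaldehyde leaving the methylene carbon C7, the computed path shows an 84.0 kcal/mol barrier in electronic energy above the minimum at the reactant end of the path at ωB97M-V/def2-TZVP//B3LYP-D3(BJ)/def2-SVP in the gas phase.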